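A: Start with the drawing, `[H]/N=[C:1](\C)[C:3](=C)/[C:4](C)=[N:7]/N`. C1 is an imine carbon: it carries a methyl group and a doubly bonded nitrogen with one hydrogen. It is joined to C3, which bears a terminal methylene group. C3 is joined to C4, which has a methyl group and a double bond to N7. N7 carries an amino group.

B: And the product?

A: It is `[H]/N=[C:1](\C)[N:7](N)[C:4](C)=[C:3]=C`. The bond C1-N7 forms and the bond C3-C1 breaks. C4-C3 rises to a double bond, so C3 becomes the middle carbon of an allene. C4-N7 drops to a single bond, and N7 ends with three single bonds.

B: So C1 with its substituents moves from one end of the C3, C4, N7 chain to the other. What ring do the reacting atoms make?

A: A ring of four atoms: C1, C3, C4 and N7.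

B: What would one say from the structures alone?

A: The forecaster reasoned that a migration through so small a ring should cost a lot. It also reasoned that the lone pair on N7 would be partly tied up in conjugation (a mistake, since in the reactant that lone pair lies in the plane, outside the π system), so the barrier was expected to be high. The forecaster judged the allene product to be unfavourable beside the conjugated reactant, so the transition state should lie late. The forecaster thought the imine nitrogen on C1 could steady a partial positive charge on the migrating carbon, so the old bond would loosen ahead of the new one. No intermediate was expected, so the path should run in one stage.

B: Then follow the path. What conventions apply?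

A: Two of them. On energies, unless something else is named, an energy here is an electronic energy at B3LYP-D3(BJ)/def2-SVP in the gas phase, and a barrier is counted from the minimum at the reactant end of the path. On bonding, by bond order is meant the Wiberg bond order in the IAO basis, by charge the IAO charge.

B: Look at the two bonds of C1 on the way up. Where do they stand?

A: 25% into the stretch of the path in which the bonds change, the electronic energy at B3LYP-D3(BJ)/def2-SVP in the gas phase stands at 53.3 kcal/mol above the minimum at the reactant end of the path; C1-N7 is 1.78 Å long (bond order 0.41), C3-C1 is 1.60 Å long (0.88).

B: How high is the top?

A: The summit of this path amounts to a 61.1 kcal/mol barrier in electronic energy above the minimum at the reactant end of the path at B3LYP-D3(BJ)/def2-SVP in the gas phase. A single-point energy on the same geometries yields a 62.7 kcal/mol barrier in electronic energy above the minimum at the reactant end of the path at ωB97M-V/def2-TZVP//B3LYP-D3(BJ)/def2-SVP in the gas phase.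

B: And against the estimate?

A: The blind forecast of 42.0 kcal/mol for the barrier in electronic energy above the minimum at the reactant end of the path at B3LYP-D3(BJ)/def2-SVP in the gas phase was 19.1 kcal/mol too low.

B: Where along the bond changes does that summit lie?

A: As to position, the blind forecast that the transition state would be late does not hold: judged by how far the bond changes have come, the transition state is central.

B: Now the sequence of the two bonds.

A: The forecast that C3-C1 would change before C1-N7 along the path is one the numbers lean against: on the way up they put C1-N7 ahead, though not by enough on every measure for a firm call.

B: Take a point beyond the top. What do the distances from C1 to N7 and to C3 look like there?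

A: 75% into the stretch of the path in which the bonds change, the electronic energy at B3LYP-D3(BJ)/def2-SVP in the gas phase stands at 29.9 kcal/mol above the minimum at the reactant end of the path; C1-N7 is 1.44 Å long (bond order 0.98), C3-C1 is 2.60 Å long (0.02).

B: Is there any stop on the way, or is it a single passage?

A: On the form of the path, the blind forecast that the path would run in one stage holds: the path runs in one stage.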